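`C[Se@:2](=[O:3])[CH2:7][CH2:8]c1ccccc1F`

How far along its path does the saddle point of this step lie, and does the step go with the others of its class?

Begin with the ring of five reacting atoms at the saddle point, Se2, O3, H8, C8 and C7, in the step `C[Se@:2](=[O:3])[CH2:7][CH2:8]c1ccccc1F>>C[Se:2][OH:3].Fc1ccccc1[CH:8]=[CH2:7]`.

As drawn, from left to right, this step is a selenoxide syn elimination.

Let us read the structures slowly. On the left stands a single molecule, `C[Se@:2](=[O:3])[CH2:7][CH2:8]c1ccccc1F`. Its selenium atom, Se2, carries a methyl group, the oxygen O3 and the methylene carbon C7, and it is drawn with a defined configuration. O3 is drawn with a double bond to Se2 and carries no hydrogen. C7 is joined to Se2 on one side and to C8 on the other. C8 is a second methylene carbon, and one of its two hydrogens is H8. C8 also bears the aryl group, a benzene ring with a fluorine atom on the ring carbon next to the one attached to C8.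

On the right stand two molecules. One is `C[Se:2][OH:3]`, in which Se2 keeps its methyl group and is joined to O3, and O3 now carries the former H8. The other is `[CH2:7]=[CH:8]c1ccccc1F`, a fluorinated styrene whose vinyl group is made of C8 and C7.

Now walk round the ring, link by link. From O3 we go to H8, and H8-O3 is the one bond that forms. From H8 we go to C8, and H8-C8 breaks. From C8 we go to C7, and C8-C7 rises to a double bond. From C7 we go to Se2, and C7-Se2 breaks. From Se2 we return to O3, and Se2-O3 drops to a single bond. Every link of the ring is thus a bond that changes, and the hydrogen H8 moves from carbon to oxygen in the same step.

The groups at the reacting atoms, as drawn, are these: the methyl group on Se2, the aryl group with its fluorine on C8, and two hydrogens on C7, which stay there and make the methylene end of the vinyl group. The other hydrogen on C8 stays on C8 as well.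

Energies are electronic, at B3LYP-D3(BJ)/def2-SVP in the gas phase, counted from the minimum at the reactant end of the path; how far a bond has come means the share made of its change in Wiberg bond order between the path's two ends.

The barrier comes to 13.9 kcal/mol, the reaction energy to -9.5 kcal/mol.

At the saddle point H8-O3 measures 1.27 Å (bond order 0.42), H8-C8 measures 1.35 Å (bond order 0.46) and C7-Se2 measures 2.36 Å (bond order 0.54).

There the three forming and breaking bonds have come 43% of their way on the mean; in its class, 35 steps computed alike, the median is 46% and eight of ten lie between 44% and 48%: this step lies at the lower edge of that span, within a point of its end.

Up to a reaction energy of -6.7 kcal/mol, their median, these steps make up the more downhill half, with saddle points at a median of 46%; the other half at 47%: within a point of each other: in this class the two halves do not part; this step is of the more downhill half.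

The 116 classes computed alike, cut in three by their median reaction energies: in the most downhill third (-107.7 kcal/mol to -31.9 kcal/mol) the classes' saddle points lie at a median of 27%, in the middle third at 40%, in the third at the uphill end (-6.0 kcal/mol to +37.8 kcal/mol) at 51%; this step's class, at -6.7 kcal/mol, is of the middle third; for related steps textbooks know this direction, the more downhill the earlier the saddle point, as the Hammond postulate.

Eight of ten or more of the steps of this step's class keep within 2 points of its median; allow for as much on a next step of the class.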